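Notes to self on the rearrangement of `C=[CH:5][O:4][NH:6][C:7](N)=[CH2:1]` into `C=[CH:5][CH2:1][C:7](=[NH2+])[NH:6][O-:4]`.

Start with what hangs on the reacting atoms. C5 is the inner carbon of a vinyl group, and it is bonded to O4. O4 is bonded to N6, which carries one hydrogen. N6 is bonded to C7. C7 also holds an amino group and a double bond to the terminal methylene C1. The chain that matters therefore runs C5, O4, N6, C7, C1, with the vinyl group at one end and the methylene at the other.

Now the product as drawn. C1 is a methylene between C5 and C7. The vinyl group is still there, now attached through carbon. O4 stays on N6 and carries a formal negative charge, and the former amino nitrogen is drawn double-bonded to C7 with a formal positive charge. Reading the two drawings side by side: C5-C1 forms, C5-O4 breaks, and C7-C1 drops to a single bond. In effect the vinyl carbon moves from oxygen to carbon.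

Questions to carry along the path. Where do the atoms stand near the start of the stretch in which the bonds change, and what is the energy there? Where does the transition state lie? How high is the barrier? Do C5-C1 and C5-O4 change together or one after the other?

Two conventions to fix once. For the energies, the level is B3LYP-D3(BJ)/def2-SVP in the gas phase and the energies are given in electronic energy, unless something else is named; a barrier is counted from the minimum at the reactant end of the path. For the bonding measure, bond orders are Wiberg bond orders in the IAO basis.

The place to begin is the reactant end of the stretch, watching the gap between C5 and C1 and the length of the bond from C5 to O4. In the calculation, at 4% of the stretch of the path in which the bonds change the electronic energy at B3LYP-D3(BJ)/def2-SVP in the gas phase is 22.1 kcal/mol above the minimum at the reactant end of the path, with C5-C1 at 2.48 Å (bond order 0.05), C5-O4 at 1.40 Å (0.99).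

Next thing to watch is the same pair of contacts further along the path. What does C5 hold on to there, the oxygen or the incoming carbon? The computed path has both distances: at 44% of that stretch the energy is 44.2 kcal/mol, with C5-C1 at 1.89 Å (bond order 0.57), C5-O4 at 1.57 Å (0.73).

And where is the saddle point? The transition state lies at 44% of the stretch of the path in which the bonds change.

On to the height. The path's own level gives a 44.2 kcal/mol barrier in electronic energy above the minimum at the reactant end of the path at B3LYP-D3(BJ)/def2-SVP in the gas phase. A single-point energy on the same geometries yields a 47.5 kcal/mol barrier in electronic energy above the minimum at the reactant end of the path at ωB97M-V/def2-TZVP//B3LYP-D3(BJ)/def2-SVP in the gas phase.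

Left open is the sequence of the two bond changes at the vinyl carbon. Following the bond orders from one end to the other, along the path C5-O4 lags behind C5-C1.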